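`[H]/[N:5]=[N:8]/[CH:3](N)[C:9](=O)OO`

Which bonds change in this step, between which labelled atoms, and what does each reacting atom carry as drawn?

The ring of four reacting atoms at the saddle point runs through C3, N8, N5 and C9, in the step `[H]/[N:5]=[N:8]/[CH:3](N)[C:9](=O)OO>>N/[CH:3]=[N:8]/[NH:5][C:9](=O)OO`. The steps of one class all share one pattern of changing bonds between the same elements; in this step a carbon-nitrogen bond forms, a carbon-carbon bond breaks, a carbon-nitrogen single bond becomes a double bond and a nitrogen-nitrogen double bond becomes a single bond; the members are steps that start from one molecule, taken from a public data set and computed anew. For the class it counts which bonds change and which of them share an atom, nothing else in the molecule; no member has more than 10 non-hydrogen atoms.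

The reactant is an open chain. Its end atom N5 carries one hydrogen and a double bond to N8, and N8 carries a single bond to C3. C3 is a saturated carbon with four neighbours: one hydrogen, an amino group, N8 and C9. C9 is a carbonyl carbon, and beside its doubly bonded oxygen it carries a hydroperoxy group, a chain of two oxygens ending in a hydrogen. C9-C3 breaks and N5-C9 forms, so the carbonyl carbon with its oxygens stands on N5 in the product, beside the hydrogen of N5. C3-N8 rises to a double bond, and C3 now bears that bond, its hydrogen and the amino group. N5-N8 drops to a single bond, and N8 now bears its double bond to C3 and that single bond to N5.

One level throughout, B3LYP-D3(BJ)/def2-SVP, gas phase, geometries and harmonic frequencies included; in this class one molecule passes through the saddle point; each barrier is taken from the minimum at the reactant end of the path. At absolute zero the vibrations still hold energy, the zero-point energy; its change up to the saddle point corrects the electronic barrier. This step has an electronic barrier of 46.1 kcal/mol; with zero-point energy it stands at 44.3 kcal/mol: a correction of -1.8 kcal/mol. In the 31 steps counted for this class the median correction is -2.1 kcal/mol, four in five from -2.9 kcal/mol to -1.4 kcal/mol; this step's correction lies inside that range. To estimate a further step of this class, take 2.1 kcal/mol off its electronic barrier and expect to be within 0.8 kcal/mol, as for at least four in five counted steps. On this step the rule predicts 44.0 kcal/mol, the calculation finds 44.3 kcal/mol, 0.3 kcal/mol away, inside the margin.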